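The problem as set concerns the fragmentation `[H]/N=[C:8](/C)[N:4](C)[N:2](C)[N:6](C)N>>C/[N:4]=[N:2]/C.[H]/N=[C:8](/C)[N:6](C)N`, in which a chain of nitrogen atoms gives up an azo compound. How high is the barrier above the reactant, and what is the reaction energy? The energies are electronic energies at B3LYP-D3/TZVP in the gas phase, each side as the set optimised it, each molecule on its own: the energies and the saddle point come from the RGD1 data set, which assigned the saddle point to this reaction with a trained classifier and reports no path followed from it at a DFT level. Ours are the bond orders (Wiberg, IAO basis) and the IAO charges, at B3LYP-D3(BJ)/def2-SVP on the set's geometries.

The solution begins with the drawn structures. In the reactant `[H]/N=[C:8](/C)[N:4](C)[N:2](C)[N:6](C)N` the amidine carbon C8 is bonded to N4, which is bonded to N2, which in turn is bonded to N6. In the products C8 is bonded to N6 in `[H]/N=[C:8](/C)[N:6](C)N`, while N4 and N2 make up `C/[N:4]=[N:2]/C`. Between these pictures N6-C8 forms, N4-C8 breaks, N2-N6 breaks, and N2-N4 rises to a double bond. The reacting atoms form a ring of four atoms at the transition state.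

What height would such a four-membered arrangement demand? The forecaster reasoned that four-centre shifts are usually costly. It thought that the lone pair of the imine nitrogen could donate into the migrating carbon as its two partial bonds to nitrogen become long. The forecaster argued that the weak nitrogen chain should fragment readily to a stable azo unit, which would pay for much of the bond breaking. The barrier was therefore expected to be well below that of a plain hydrocarbon shift. For the geometry, the forecaster pictured the carbon roughly between the two nitrogens, and it expected the breaking bond to be somewhat shorter than the forming one.

For the height of the saddle point the calculation gives a barrier above the reactant that comes to 68.3 kcal/mol. The blind forecast of 36.0 kcal/mol for the barrier was 32.3 kcal/mol too low. The balance between the two sides is a -7.6 kcal/mol reaction energy, and the back reaction faces a reverse barrier above the separate products that comes to 75.9 kcal/mol.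

Where does C8 stand between its two nitrogen neighbours? In the optimised structure N6-C8 at the transition state, 1.73 Å, is shorter than N4-C8, 2.03 Å. On the forming bond: the blind forecast of 2.05 Å for N6-C8 at the transition state was 0.32 Å too long. As to the breaking bond to carbon, the forecast of 1.95 Å for N4-C8 was 0.08 Å too short, which counts as a hit. The remaining question is how far the ring as a whole has changed: on average the three forming and breaking bonds stand at 51% of their change in bond order, and this is a central transition state.

In short: a barrier of 68.3 kcal/mol above the reactant at B3LYP-D3/TZVP; a reaction energy of -7.6 kcal/mol at B3LYP-D3/TZVP.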